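Student: How high does the barrier come out when these two molecules close a ring, and what does the saddle point look like?

Tutor: Let me take you there by way of a forecast that somebody made from the drawn structures alone. The forecaster thought at once of a ring closure in one step. It reasoned that the formally anionic methylene end of the ylide should act as the nucleophile. The forecaster judged that the aldehyde group and the trifluoromethyl group would both pull electron density out of the double bond. A very reactive ylide meeting such an alkene should face only a small climb, the forecaster argued, although it expected some cost from bending the linear ylide. On the geometry, the forecaster reasoned that the methylene end would reach for the alkene carbon bearing the trifluoromethyl group, so that this contact should be the shorter of the two. The other contact, next to the aldehyde group, was expected to be the longer one. The forecaster concluded that a small climb and a strongly energy-releasing closure should place the saddle point near the starting molecules.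

Now let us name things properly. In the calculation, partner A is `[CH2-:9][N+:5]#[C:8]C`, which bears N5, C8 and C9, and partner B is `O=C/[CH:3]=[CH:1]/C(F)(F)F`, which bears C1 and C3. Read the drawn structures with me. C8 carries a methyl group and is triply bonded to N5, and N5 is bonded to the methylene carbon C9. In the other molecule C3 bears the aldehyde group and C1 the trifluoromethyl group. C8-C3 forms and C9-C1 forms, so the product holds a five-membered ring. The whole change is `C[C:8]#[N+:5][CH2-:9].O=C/[CH:3]=[CH:1]/C(F)(F)F>>C[C:8]1=[N:5][CH2:9][C@H:1](C(F)(F)F)[C@H:3]1C=O`, and at the transition state the aldehyde carbonyl group is s-cis to the reacting C3-C1 double bond.

Start with the geometry, one contact at a time. The optimised saddle point has a C8-C3 distance of 2.60 Å at the transition state. For this contact, the forecast of 2.55 Å for C8-C3 was 0.05 Å too short, which counts as a hit. The second contact comes out as a C9-C1 distance of 2.53 Å. The forecast of 2.20 Å for C9-C1 was 0.33 Å too short. For scale, the finished ring shows a C8-C3 distance of 1.54 Å at the product end of the path and a C9-C1 distance of 1.55 Å.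

How far have the bonds themselves changed at that point? A word on terms: by bond order is meant the Wiberg bond order in the IAO basis, by charge the IAO charge, at B3LYP-D3(BJ)/def2-SVP. The computed values are a bond order of 0.13 for C8-C3 at the transition state and a bond order of 0.20 for C9-C1. Within partner B the old double bond keeps a bond order of 1.64 for C3-C1. As a share of the whole change, the two forming bonds have made 13% of their change in bond order on average. On where the saddle point lies along the path: the blind forecast that the transition state would be early holds: this is an early transition state.

Electrons move between the molecules as well: partner A has given up 0.25 e of charge at the transition state. The frontier orbitals give a gap of 2.6 eV from the HOMO of partner A to the LUMO of partner B at B3LYP-D3(BJ)/def2-SVP, and the gap from the HOMO of partner B to the LUMO of partner A at B3LYP-D3(BJ)/def2-SVP, 7.6 eV, is larger than the gap from the HOMO of partner A to the LUMO of partner B at B3LYP-D3(BJ)/def2-SVP, 2.6 eV.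

That brings us to your question about the height. The convention comes before any energy: barriers are counted from the separated molecules; unless something else is named they are given in electronic energy, in the gas phase, at ωB97M-V/def2-TZVP//B3LYP-D3(BJ)/def2-SVP. Splitting the saddle point into its two bent molecules, the calculation asks for 6.1 kcal/mol of electronic energy to distort partner A into its transition-state shape at B3LYP-D3(BJ)/def2-SVP in the gas phase. The other molecule needs 3.6 kcal/mol of electronic energy to distort partner B into its transition-state shape at B3LYP-D3(BJ)/def2-SVP in the gas phase. Against these stands an electronic interaction energy of -19.3 kcal/mol between the two distorted partners at the transition state at B3LYP-D3(BJ)/def2-SVP in the gas phase. At the level of the geometry this leaves a barrier of -9.5 kcal/mol in electronic energy above the separated molecules at B3LYP-D3(BJ)/def2-SVP in the gas phase. The ring closure as a whole has a -80.7 kcal/mol reaction energy in electronic energy between the separate, relaxed molecules of the two sides at ωB97M-V/def2-TZVP//B3LYP-D3(BJ)/def2-SVP in the gas phase. Finally, the refined energy yields a barrier of -5.6 kcal/mol in electronic energy above the separated molecules at ωB97M-V/def2-TZVP//B3LYP-D3(BJ)/def2-SVP in the gas phase. As to that height, the blind forecast of 6.0 kcal/mol for the barrier in electronic energy above the separated molecules at ωB97M-V/def2-TZVP//B3LYP-D3(BJ)/def2-SVP in the gas phase was 11.6 kcal/mol too high.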